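Start at the reactant end of the path, where no bond has begun to change and nothing yet joins the two ketenes: `O=[C:5]=[CH:8]Br.CC(C(C)C)=[C:4]=[O:1]>>C/C(C(C)C)=[C:4]1\[C@H:8](Br)[C:5](=O)[O:1]1`. The step drawn here, read from left to right, is a [2+2] cycloaddition of two ketenes to a 4-alkylidene beta-lactone (the diketene type).

Matching atoms across the arrow is how I read a scheme like this, and I begin with what goes in. One partner, `O=[C:5]=[CH:8]Br`, is bromoketene. Its chain runs from an unlabelled oxygen through the central carbon C5 to the end carbon C8, and C8 carries one bromine atom and one hydrogen. The other partner, `CC(=[C:4]=[O:1])C(C)C`, is also a ketene, with the oxygen O1 on the central carbon C4. The carbon next to C4 carries no hydrogen; it bears a methyl group and an isopropyl group. That carbon has no label, and its two groups stay on it from left to right.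

Now for what changes. Two bonds form. C8-C4 forms, joining the bromine-bearing carbon of bromoketene to the central carbon of its partner. C5-O1 forms, joining the central carbon of bromoketene to the oxygen of its partner. No bond breaks outright. C8-C5, a carbon-carbon double bond in bromoketene, drops to a single bond. C4-O1, the carbon-oxygen double bond of the other ketene, drops to a single bond.

What comes out on the right is `C/C(=[C:4]1/[O:1][C:5](=O)[C@H:8]1Br)C(C)C`. This product carries a four-membered ring of three carbons and one oxygen. Going round it, one passes from C4 to C8, from C8 to C5, from C5 to O1, and from O1 back to C4. C5 holds on to its unlabelled oxygen, now as a carbonyl group, and O1 is the ring oxygen. C8 still has its bromine and its hydrogen, and it is drawn as a stereocentre with a defined configuration. C4 stays double-bonded to the carbon with the methyl and isopropyl groups, and that double bond stands outside the ring, drawn with a defined geometry. O1 carries nothing beyond its two ring bonds. The bromine on C8 and the two alkyl groups on the carbon next to C4 are all the substituents this step brings to its four changing atoms.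

Counted from the complex of the two partners, the energies are electronic, at B3LYP-D3(BJ)/def2-SVP in the gas phase; how far a bond has come is measured by the share made of its change in Wiberg bond order from end to end of the path. The barrier comes to 24.2 kcal/mol, the reaction energy to -29.7 kcal/mol. At the saddle point C8-C4 measures 2.00 Å (bond order 0.41) and C5-O1 measures 2.11 Å (bond order 0.21). At the saddle point the two forming bonds have come 31% of their way on the mean; its class, 251 steps computed alike, has a median of 33%, with eight of ten from 26% to 44%: this step lies inside that span. Of these steps the half with a reaction energy of -30.8 kcal/mol or under has its saddle points at a median of 28%, the other half at 39%: in this class the bonds have come less far at the saddle points of the more downhill steps; this step is of the less downhill half. Its class beside two others computed alike, in the order of their median reaction energies; each gives that median and the median of how far the bonds have come at the saddle points: 145 steps of the kind a 1,3-dipolar cycloaddition of an azide to an alkyne: -66.6 kcal/mol, 22%; this step's own class, 251 steps: -30.8 kcal/mol, 33%; 143 steps of the kind a [2+2] cycloreversion of a beta-lactone to a ketene and a carbonyl compound: +25.4 kcal/mol, 62%. In 97 of every 100 steps of this step's class the bond that stands in C8-C4's place is further along at the saddle point than the one in C5-O1's, in 0 the other way round; in 3 the two are level or no call can be made; in this step C8-C4 is the further along. On a next step of this step's class allow for 11 points to either side of the class's median: eight of ten or more of its steps lie within that; less far the more downhill that next step is.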